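The ring of reacting atoms at the transition state of `CC[C@@H:8](C)[CH2:2][O:3][CH:7]=[O:5]>>CC[C:8](C)=[CH2:2].[O:3]=[CH:7][OH:5]` has six members: C8, C2, O3, C7, O5 and H8.

The step drawn here, read from left to right, is an ester pyrolysis (syn elimination of an acid from a carboxylic or carbonic ester).

What is the starting molecule? `CC[C@@H:8](C)[CH2:2][O:3][CH:7]=[O:5]` is a formate ester. Its formyl carbon C7 carries one hydrogen, a double bond to O5 and a single bond to O3, and O3 links C7 to the methylene carbon C2.

What sits at the other carbon of the ring? C2 is joined to C8, a stereocentre as drawn, which bears four different groups: a methyl group, an ethyl group, C2 and the hydrogen H8. H8 is the one hydrogen on C8, and the methyl and ethyl groups stand outside the ring of reacting atoms.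

What becomes of H8? It is bonded to C8 on the left of the reaction and to O5 on the right: H8-C8 breaks and H8-O5 forms.

Which other bond is lost? C2-O3 breaks, the one link between the carbon skeleton and the formate part, and the single molecule on the left becomes two molecules on the right.

Which bonds change their order? C8-C2 rises to a double bond, O3-C7 rises to a double bond, and C7-O5 drops to a single bond.

What stands on the right? The alkene `[CH2:2]=[C:8](C)CC`, in which C8 carries the methyl and ethyl groups and is no stereocentre, and C2 is a terminal methylene; and formic acid `[O:3]=[CH:7][OH:5]`, in which O5 bears the former H8 and O3 is the carbonyl oxygen.

In this class one molecule passes through the saddle point; level, geometries and harmonic frequencies: B3LYP-D3(BJ)/def2-SVP, gas phase; both barriers count from the reactant at its lowest located minimum.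

Zero-point energy is what a molecule's vibrations keep at absolute zero; a barrier takes in its change from starting point to saddle point.

49.8 kcal/mol in electronic energy, 44.9 kcal/mol with zero-point energy: a correction of -4.9 kcal/mol.

Four in five of 208 counted reactions of the class show a correction from -5.1 kcal/mol to -4.2 kcal/mol, median -4.7 kcal/mol.

For a further reaction of the class: its electronic barrier less 4.7 kcal/mol, margin 0.5 kcal/mol: enough in at least four of five counted reactions.

For this reaction the median correction gives 45.1 kcal/mol, the computed barrier 44.9 kcal/mol: a gap of 0.2 kcal/mol, inside the margin.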